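The bonds to be made in `C[N:2]=[N+:8]=[N-:3].c1coc([C:4]#[CH:7])n1>>C[n:2]1[n:8][n:3][c:4](-c2ncco2)[cH:7]1` are N2-C7 and N3-C4. As drawn, from left to right, this step is a 1,3-dipolar cycloaddition of an azide to an alkyne. As drawn, no bond breaks: N2-N8, N8-N3 and C7-C4 all remain as links of the new ring of five atoms, which carries the methyl group on N2, a hydrogen on C7 and the ring of oxygen and nitrogen on C4.

Where on the energy scale does the saddle point of this step lie, and how far does that number differ from level to level? The saddle point and the minima on both sides were optimised at B3LYP-D3(BJ)/def2-SVP, and every other level named here is a single point on those structures. At the saddle point the reacting atoms N2, N8, N3, C4 and C7 form a ring of five atoms.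

How high is the barrier at the level of the geometry itself? For this text, energies are given in electronic energy at B3LYP-D3(BJ)/def2-SVP in the gas phase and a barrier is counted from the separated molecules, unless something else is named. The calculation gives a barrier of 13.6 kcal/mol at B3LYP-D3(BJ)/def2-SVP in the gas phase, in electronic energy, above the separated molecules. And the whole step? Its optimised end points yield a reaction energy of -78.3 kcal/mol at B3LYP-D3(BJ)/def2-SVP in the gas phase, in electronic energy, between the separate, relaxed molecules of the two sides.

What becomes of these numbers when the functional stays and the basis set is another one? The single point at B3LYP-D3(BJ)/def2-TZVP yields a barrier of 17.2 kcal/mol at B3LYP-D3(BJ)/def2-TZVP//B3LYP-D3(BJ)/def2-SVP in the gas phase, in electronic energy, above the separated molecules. The whole step carries a reaction energy of -70.7 kcal/mol at B3LYP-D3(BJ)/def2-TZVP//B3LYP-D3(BJ)/def2-SVP in the gas phase, in electronic energy, between the separate, relaxed molecules of the two sides. Set against B3LYP-D3(BJ)/def2-SVP, B3LYP-D3(BJ)/def2-TZVP//B3LYP-D3(BJ)/def2-SVP raises the barrier, counted from the separated molecules, by 3.6 kcal/mol; both barriers are in electronic energy in the gas phase.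

Next come two levels that share a functional and differ in basis set. What does the first of the pair say of the saddle point? Its single point comes to a barrier of 18.8 kcal/mol at ωB97X-D/6-311+G(d,p)//B3LYP-D3(BJ)/def2-SVP in the gas phase, in electronic energy, above the separated molecules. For the whole step there is a reaction energy of -80.0 kcal/mol at ωB97X-D/6-311+G(d,p)//B3LYP-D3(BJ)/def2-SVP in the gas phase, in electronic energy, between the separate, relaxed molecules of the two sides. Set against B3LYP-D3(BJ)/def2-SVP, ωB97X-D/6-311+G(d,p)//B3LYP-D3(BJ)/def2-SVP raises the barrier, counted from the separated molecules, by 5.2 kcal/mol; both barriers are in electronic energy in the gas phase.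

And the second of the pair? The same structures give a barrier of 21.0 kcal/mol at ωB97X-D/def2-TZVP//B3LYP-D3(BJ)/def2-SVP in the gas phase, in electronic energy, above the separated molecules. The whole step stands at a reaction energy of -78.1 kcal/mol at ωB97X-D/def2-TZVP//B3LYP-D3(BJ)/def2-SVP in the gas phase, in electronic energy, between the separate, relaxed molecules of the two sides. Set against B3LYP-D3(BJ)/def2-SVP, ωB97X-D/def2-TZVP//B3LYP-D3(BJ)/def2-SVP raises the barrier, counted from the separated molecules, by 7.4 kcal/mol; both barriers are in electronic energy in the gas phase.

One level remains, with the basis set of the level just treated and a functional of its own. What does it make of the saddle point? Its single point comes out as a barrier of 18.5 kcal/mol at ωB97M-V/def2-TZVP//B3LYP-D3(BJ)/def2-SVP in the gas phase, in electronic energy, above the separated molecules. The whole step carries a reaction energy of -79.3 kcal/mol at ωB97M-V/def2-TZVP//B3LYP-D3(BJ)/def2-SVP in the gas phase, in electronic energy, between the separate, relaxed molecules of the two sides. Set against B3LYP-D3(BJ)/def2-SVP, ωB97M-V/def2-TZVP//B3LYP-D3(BJ)/def2-SVP raises the barrier, counted from the separated molecules, by 4.9 kcal/mol; both barriers are in electronic energy in the gas phase.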